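`c1cc([C@@H:9]2[CH:6]=[CH:11][CH2:8][CH:4]=[CH:10]2)ccn1`

A pyridine ring, joined through the carbon across from its nitrogen, sits on C9, and C9 also carries H9; C8 carries H8 and a second hydrogen, as the reaction is drawn: `c1cc([C@@H:9]2[CH:6]=[CH:11][CH2:8][CH:4]=[CH:10]2)ccn1>>c1cc(-[c:9]2[cH:6][cH:11][cH:8][cH:4][cH:10]2)ccn1.[H][H]`. As drawn, from left to right, this step is a loss of dihydrogen from a cyclohexa-1,4-diene to an arene.

What makes up the ring that reacts? It has six carbons. C9 is bonded to C6 and C10, C8 is bonded to C11 and C4, and the two double bonds are C6-C11 and C4-C10. C9 and C8 stand across the ring from each other, so two carbons lie between them along either path. C6, C11, C4 and C10 each carry one hydrogen and no other group. No atom carries a formal charge on either side of the reaction.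

Which bonds to hydrogen change? The H9-C9 bond breaks and the C8-H8 bond breaks. H9 and H8 are joined by a new bond, H9-H8, and leave as dihydrogen. Two bonds break and one forms, and all three involve these two hydrogens.

What changes in the carbon framework? No carbon-carbon bond forms or breaks. C9-C6, C9-C10, C11-C8 and C8-C4 are drawn single in the reactant, and each gains double-bond character. C6-C11 and C4-C10, drawn double in the reactant, turn into ring bonds of the arene. The bond from C9 to the pyridine ring stays in place, and the pyridine ring keeps all its bonds.

What is new in the product? The six carbons form a benzene ring, joined to the pyridine ring through C9. C9 bears the pyridine ring and no hydrogen, and C8 bears one hydrogen.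

Barriers from the reactant at its lowest located minimum, in electronic energy, in the gas phase, on geometries optimised at B3LYP-D3(BJ)/def2-SVP. 49.1 kcal/mol at M06-2X/def2-TZVP, 48.7 kcal/mol at ωB97M-V/def2-TZVP: this step's barrier moves by -0.4 kcal/mol between the two. Of its class 73 steps are computed alike: for them that move has a median of -0.7 kcal/mol, and eight of ten lie between -0.9 kcal/mol and -0.4 kcal/mol: this step lies at the upper edge of that span. The barrier at M06-2X/def2-TZVP with the class's median added came within 0.3 kcal/mol of the barrier at ωB97M-V/def2-TZVP in eight of ten or more of these steps: allow for as much on a next step of the class. For this step too the sum came within the allowance: 48.4 kcal/mol, 0.3 kcal/mol from its barrier at ωB97M-V/def2-TZVP.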